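`C[SiH2:2][CH2:5]/[CH:1]=[CH:4]/c1ccc(F)cc1>>C[SiH2:2][C@H:4](c1ccc(F)cc1)[CH:1]=[CH2:5]`

`C[Si](C)(C)O/[CH:4]=[CH:1]/[CH2:5][SiH2:2]C>>C[Si](C)(C)O[C@@H:4]([SiH2:2]C)[CH:1]=[CH2:5]`

The two reactions shown share their class: either one, taken from left to right as drawn, is a 1,3-silyl shift of an allylsilane.

Same in the 4-fluorophenyl member and the trimethylsiloxy member: a silicon, Si2, carrying one methyl and two hydrogens, and a three-carbon chain, C5, C1, C4. Left-hand side, in both: Si2 sits on the methylene carbon C5, and C5 is joined to C1 of a double bond between C1 and C4. Right-hand side, in both: Si2 sits on C4, and the chain ends in a vinyl group, with C5 as its terminal methylene; C4 is drawn as a stereocentre here.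

The bond changes, told once for both. Si2-C4 forms and Si2-C5 breaks. C5-C1 rises to a double bond, and C1-C4 drops to a single bond.

The one thing swapped between the members is the group on C4. In the 4-fluorophenyl member it is a fluorinated benzene ring, bonded through a ring carbon. In the trimethylsiloxy member it is a silyl ether oxygen, with the oxygen bonded to C4. Note where it sits: directly on an atom whose bonds change, on both sides. On the left-hand side C4 is an alkene carbon. On the right-hand side C4 is the carbon holding the new bond to silicon.

The structures of reactants and products were optimised once, at B3LYP-D3(BJ)/def2-SVP, and both levels use them; reaction energies are ranked with their signs, the more negative being the lower, and not ranked at 1.0 kcal/mol or less apart; neither the kind of energy nor the medium changes: each number is an electronic reaction energy in the gas phase; for both members the reaction energy is taken between the reactant and the product, each at its lowest located minimum, right-hand side less left-hand side.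

Taken at M06-2X/def2-TZVP, the reaction energy is 4.9 kcal/mol in the 4-fluorophenyl member's case and 7.6 kcal/mol in the trimethylsiloxy member's: a difference of 2.7 kcal/mol, and the 4-fluorophenyl member lies lower.

At ωB97M-V/def2-TZVP the 4-fluorophenyl member shows a reaction energy of 4.2 kcal/mol, the trimethylsiloxy member one of 7.0 kcal/mol: the 4-fluorophenyl member is lower in reaction energy by 2.8 kcal/mol.

The difference, the trimethylsiloxy member's reaction energy less the 4-fluorophenyl member's, is itself a reaction energy: that of a formal exchange, the trimethylsiloxy member's reaction run forwards and the 4-fluorophenyl member's run backwards.

As the level changes, the 4-fluorophenyl member's reaction energy shifts by -0.7 kcal/mol, the trimethylsiloxy member's by -0.6 kcal/mol: the difference goes from +2.7 kcal/mol to +2.8 kcal/mol, a change of 0.1 kcal/mol.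

For this class the count runs over 245 pairs, which draw on 186 reactions: this change of level shifts a reaction energy by 0.5 kcal/mol and the difference within a pair by 0.2 kcal/mol, median sizes; in eight pairs out of ten the difference changes by at most 0.6 kcal/mol; a lower member is named at M06-2X/def2-TZVP in 123 pairs; at ωB97M-V/def2-TZVP that member stays lower in 99, gives way in none, and the call is too close in 24; this pair is part of that count.

Looking ahead to the next pair of this class, estimate the difference at ωB97M-V/def2-TZVP by the one at M06-2X/def2-TZVP; eight times out of ten the two lie within 0.6 kcal/mol; of the 123 ranked pairs the ranking survives in 99; the 0.2 kcal/mol of a difference compares with 0.5 kcal/mol for a reaction energy on its own: at least double; agreement between the two settings is counted; the accuracy of either level is a separate matter.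

This pair: a change of 0.1 kcal/mol in the difference, within the 0.6 kcal/mol that covers eight pairs in ten; the ranking is the same both times: the 4-fluorophenyl member lies lower at M06-2X/def2-TZVP and at ωB97M-V/def2-TZVP.

How often such an estimate holds was counted on some computed cases of the class; for further cases it may hold less often.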